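Bonds to make and break in `CC(C)(O)[C:2](O)([O:1][CH3:3])[O:4]C>>C[O:4][CH3:3].CC(C)(O)[C:2](O)=[O:1]`: C3-O4 forms, O1-C3 breaks, C2-O4 breaks, and C2-O1 rises to a double bond. Its class: steps of two public data sets, computed anew, in which bonds between the same elements form, break and change their order in the same pattern.

Count for this step: one bond forms, two bonds break, and one bond changes its order. One molecule goes in and two come out, all neutral as drawn, and none of them holds a ring.

The reactant with its labels is `CC(C)(O)[C:2](O)([O:1][CH3:3])[O:4]C`. C2 is a saturated carbon with four single bonds: to a hydroxyl group, to O1, to O4, and to a neighbouring carbon. That neighbouring carbon bears two methyl groups and a hydroxyl group of its own. O1 carries the methyl carbon C3, and O4 carries a methyl group too. The two methoxy groups on C2 are identical as drawn, and only the labels tell them apart. C2 therefore holds three oxygen atoms.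

C3 is the carbon that changes partner: it starts on O1 and ends on O4. O4 keeps its own methyl group and parts from C2. What is new in the products: the ether `C[O:4][CH3:3]`, dimethyl ether, has O4 bearing two methyl groups through the new C3-O4 bond, and the carboxylic acid `CC(C)(O)[C:2](=[O:1])O` has O1 as a carbonyl oxygen on C2, with the hydroxyl group and the carbon skeleton at C2 as they were in the reactant.

At the saddle point the reacting atoms C2, O1, C3 and O4 form a ring of four atoms.

Electronic energies in the gas phase, barriers from the minimum at the reactant end of the path; both levels on geometries from B3LYP-D3(BJ)/def2-SVP.

-4.8 kcal/mol: by so much this step's barrier moves from M06-2X/def2-TZVP, 81.9 kcal/mol, to ωB97M-V/def2-TZVP, 77.1 kcal/mol.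

Its class, 112 steps computed alike, has a median of -3.6 kcal/mol for that change, with eight of ten from -5.0 kcal/mol to -2.8 kcal/mol: this step lies inside that span.

Add the class's median to a barrier at M06-2X/def2-TZVP: in eight of ten or more of these steps the sum lay within 1.4 kcal/mol of the barrier at ωB97M-V/def2-TZVP; on a next step of the class allow for as much.

This step's own sum, 78.3 kcal/mol, misses its barrier at ωB97M-V/def2-TZVP by 1.2 kcal/mol: within the allowance; without the median added the miss is 4.8 kcal/mol; this step is itself among the 112 steps counted.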